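The step under discussion is `C[C:2]1=[N+:5]([O-:9])CCC1.C[N:1]=[CH2:8]>>C[C@:2]12CCC[N:5]1[O:9][CH2:8][N:1]2C`. The step drawn here, read from left to right, is a 1,3-dipolar cycloaddition of a nitrone to an imine. The nitrone `C[C:2]1=[N+:5]([O-:9])CCC1` is drawn as a ring of five atoms: C2, N5 and three methylene carbons. C2 bears a methyl group and a ring methylene group, and a double bond joins it to N5. It carries no hydrogen. N5 holds the formal positive charge; besides its double bond to C2, it is bonded to a ring methylene group and to O9, which holds the formal negative charge. The imine `[CH2:8]=[N:1]C` is an open chain: a methyl group sits on N1, and a double bond joins N1 to C8, a methylene end with two hydrogens.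

Two bonds form between these partners: C2-N1 and O9-C8. The nitrone thus joins the imine through C2 and O9, and the imine joins the nitrone through N1 and C8. C2-N5 drops to a single bond, and N1-C8 drops to a single bond. N5-O9 is drawn as a single bond on both sides of the arrow. At the saddle point the reacting atoms C2, N5, O9, C8 and N1 form a ring of five atoms, and the transition state is endo.

The product `C[N:1]1[CH2:8][O:9][N:5]2CCC[C@:2]12C` contains a new ring through C2, N1, C8, O9 and N5, which shares C2-N5 with the original ring. C2 now bears the methyl group, N1, N5 and a ring methylene group, and it is a stereocentre as drawn. C8 is a methylene group between N1 and O9, N1 keeps its methyl group, and N5 and O9 carry no formal charge.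

Electronic energies in the gas phase, barriers from the separated molecules; both levels on geometries from B3LYP-D3(BJ)/def2-SVP. +2.6 kcal/mol: by so much this step's barrier moves from B3LYP-D3(BJ)/def2-SVP, 8.0 kcal/mol, to ωB97M-V/def2-TZVP, 10.6 kcal/mol. Its class, 56 steps computed alike, has a median of +3.3 kcal/mol for that change, with eight of ten from +2.1 kcal/mol to +4.5 kcal/mol: this step lies inside that span. For a next step of this class computed alike: add the class's median to the barrier at B3LYP-D3(BJ)/def2-SVP and allow for 1.2 kcal/mol: in eight of ten or more of these steps the sum lay that near the barrier at ωB97M-V/def2-TZVP. This step's own sum, 11.3 kcal/mol, misses its barrier at ωB97M-V/def2-TZVP by 0.7 kcal/mol: within the allowance; without the median added the miss is 2.6 kcal/mol; this step is itself among the 56 steps counted.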